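`C[O:3][CH:9]1NC[CH:7](O)[NH:1]1`

What does the drawing really show? In the five-membered ring, C9 bears the methoxy oxygen O3 and sits between N1 and a second ring nitrogen. C7 bears a hydroxyl group and sits between N1 and a ring methylene. The reaction as drawn is `C[O:3][CH:9]1NC[CH:7](O)[NH:1]1>>[H]/[N:1]=[CH:9]/NC[CH:7](O)[O:3]C`. Reading across the arrow, C7-O3 forms, C7-N1 breaks, C9-O3 breaks, and C9-N1 rises to a double bond. At the transition state the reacting atoms form a ring of four atoms.

The forecaster reasoned that the two nitrogen lone pairs on C9 would make C9-O3 easy to lose. In the forecaster's view the hydroxyl lone pair on C7 would ease the loss of C7-N1 in the same way. The forecaster pictured a heterolysis in which C9-O3 and C7-N1 would stretch with the fragments held as a polar pair. O3 should swing over to C7 only afterwards, so C7-N1 should break earlier than C7-O3 forms. The transition state should be late and should resemble the ring-opened and charge-separated arrangement. The forecaster judged that this charge separation would cost a great deal. A polar pair hidden along the descent should make the path read as two stages.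

None of this deserves trust until it is tested against the calculation. What follows is electronic energy at B3LYP-D3(BJ)/def2-SVP in the gas phase wherever nothing else is named, with each barrier counted from the minimum at the reactant end of the path. Bond orders are Wiberg bond orders in the IAO basis and charges are IAO charges.

Where do C7, N1, O3 and C9 stand at the first point worth checking? 1% into the stretch of the path in which the bonds change, the electronic energy at B3LYP-D3(BJ)/def2-SVP in the gas phase stands at 25.8 kcal/mol above the minimum at the reactant end of the path; C7-O3 is 2.62 Å long (bond order 0.01), C7-N1 is 1.64 Å long (0.92), C9-O3 is 1.45 Å long (0.87).

Where does the transition state lie? The transition state comes at 49% of the stretch of the path in which the bonds change. As to its character, the blind forecast that the transition state would be late does not hold: the three forming and breaking bonds have made 53% of their change in bond order at the transition state, on average: by that measure (under 40% early, over 60% late) it is central; where it lies on the way, in per cent of the stretch, is another measure.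

How high is that saddle point? The calculation gives a barrier of 88.3 kcal/mol in electronic energy above the minimum at the reactant end of the path at ωB97M-V/def2-TZVP//B3LYP-D3(BJ)/def2-SVP in the gas phase. Beside it stands a barrier of 82.1 kcal/mol in electronic energy above the minimum at the reactant end of the path at B3LYP-D3(BJ)/def2-SVP in the gas phase. The blind forecast of 36.0 kcal/mol for the barrier in electronic energy above the minimum at the reactant end of the path at B3LYP-D3(BJ)/def2-SVP in the gas phase came out 46.1 kcal/mol too low.

Do C7-N1 and C7-O3 change in step, or one after the other? The blind forecast that C7-N1 would change before C7-O3 along the path holds: along the path C7-O3 lags behind C7-N1. Each bond can be checked on its own: C7-N1 reaches half of its change at 39% of the stretch of the path in which the bonds change; C9-O3 reaches half of its change at 42% of that stretch; C7-O3 reaches half of its change at 65% of that stretch. Along the path C7-O3 lags behind C9-O3.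

Does the path break into stages? The blind forecast that the path would run in two stages does not hold: the path runs in one stage.

What remains of C7-N1 and C9-O3 further on, and how much of C7-O3 stands by then? 74% into the stretch of the path in which the bonds change, the electronic energy at B3LYP-D3(BJ)/def2-SVP in the gas phase stands at 59.1 kcal/mol above the minimum at the reactant end of the path; C7-O3 is 2.05 Å long (bond order 0.57), C7-N1 is 2.48 Å long (0.04), C9-O3 is 2.16 Å long (0.10).

The point at 74% of that stretch is not the path's end: its energy stands 61.8 kcal/mol above the minimum at the product end of the path. The calculation gives a -2.7 kcal/mol reaction energy in electronic energy between the minima at the two ends of the path at B3LYP-D3(BJ)/def2-SVP in the gas phase.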